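Look at the drawing and begin with the groups on and next to the reacting atoms: `COC(=O)[c:8]1c(=O)o[cH:6][cH:1][cH:5]1.CO[C:4](C)=[CH2:2]>>COC(=O)[C@:8]12C(=O)O[C@H:6]([CH:1]=[CH:5]1)[C@@:4](C)(OC)[CH2:2]2`. As drawn, from left to right, this step is a Diels-Alder reaction of a 2-pyrone with an alkene. What does the left side hold? The pyrone is a ring of six atoms, one of them oxygen. C8 carries the ester group, a methyl ester, and its ring neighbours are the ring carbonyl carbon and C5. C6 carries a hydrogen and is bonded to the ring oxygen. C1 stands between C5 and C6, and both C1 and C5 carry a hydrogen each. In the alkene, C4 carries a methoxy group and a methyl group, and C2 is a methylene end. And the right side? It holds one bicyclic molecule. Which bonds are new? There are two: C8-C2 forms, and C6-C4 forms. Which are gone? As drawn, no bond breaks; bonds change their order instead. C2-C4 drops to a single bond. In the pyrone ring, C8-C5 drops to a single bond, C1-C6 drops to a single bond, and C5-C1 rises to a double bond. What do the reacting atoms carry now? C8 has four carbon neighbours: the ester carbon, the ring carbonyl carbon, C5 and C2. C6 is bonded to the ring oxygen, C1, C4 and its hydrogen. C4 has C6 and C2 as neighbours beside its methoxy and methyl groups. And the shape of the product? C8 and C6 are the bridgeheads, joined by three bridges: the carbonyl carbon with the ring oxygen, C5 with C1, and C2 with C4. The two levels differ in how the energy is computed, not in the structures: the geometries are those of B3LYP-D3(BJ)/def2-SVP; a reaction energy is the difference between the separate, relaxed molecules of the two sides; the energies are electronic, in the gas phase. From B3LYP/def2-SVP to B3LYP-D3(BJ)/def2-SVP this step's reaction energy goes from -7.9 kcal/mol to -19.0 kcal/mol: a shift of -11.1 kcal/mol. Among the 317 steps counted for this class, the same change of level shifts the reaction energy by -10.4 kcal/mol in the median, by -12.2 kcal/mol to -8.8 kcal/mol in eight of ten; this step, one of those counted, lies inside that span. Given a further step of the class, take 10.4 kcal/mol off its reaction energy at B3LYP/def2-SVP to estimate the one at B3LYP-D3(BJ)/def2-SVP, usually to within 1.8 kcal/mol, as far as that span reaches from the median; that margin is on the change of level alone. For this step the rule yields -7.9 kcal/mol less 10.4 kcal/mol, that is -18.3 kcal/mol; the calculation at B3LYP-D3(BJ)/def2-SVP has -19.0 kcal/mol; the difference, 0.7 kcal/mol, is inside the margin.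

How often such an estimate holds was counted on some computed cases of the class; for further cases it may hold less often.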